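What could the forecaster see? It could see the structures and the bonds that change, with the atoms labelled, and it could see no energy, no length and no charge from the calculation.

The step, as drawn, is `CC(=O)O[C:5]1=[CH:1][CH:6]=[CH:3][S:9][C:7]1(C)C>>CC(=O)O[C:5](/[CH:1]=[CH:6]\[CH:3]=[S:9])=[C:7](C)C`. On the left, S9 is bonded to C3 and to C7, C7 carries two methyl groups, and C5, joined to C7, bears the oxygen of the ester group. On the right the ring is gone: S9-C7 breaks and no new bond forms. C7-C5, C1-C6 and S9-C3 each rise to a double bond, while C5-C1 and C6-C3 drop to single bonds.

The step drawn here, read from left to right, is a six-electron ring opening of a 2H-thiopyran, in which the bond from sulfur to the saturated ring carbon breaks, to an open-chain thiocarbonyl compound with a cis middle double bond.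

How easily should S9-C7 give way? The forecaster reasoned that the two methyl groups on C7 would make it a weak tertiary carbon-sulfur bond. It expected the oxygen on C5 to be a mild donor that would help as the sulfur departs. The forecaster thought that the methyl groups would end up on a well-stabilised tetrasubstituted alkene. What should stand against all that? The forecaster argued that the new carbon-sulfur double bond would be weak and unstable, so the reaction should be endothermic. With an uphill step, the transition state should lie toward the product and count as late. The forecaster expected S9-C7 to be stretched well beyond a normal single bond at that point. The forecaster judged the barrier from the weak bond and the donor help against that uphill balance.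

Now the calculated structures. How far has the breaking bond stretched at the saddle point? The optimised geometries have S9-C7 at 1.87 Å at the reactant end of the path and S9-C7 at 2.70 Å at the transition state. The forecast of 2.40 Å for S9-C7 was 0.30 Å too short.

A distance is one measure; what has to be known next is how much bonding stands at that geometry. Bond orders are Wiberg bond orders in the IAO basis and charges are IAO charges, at B3LYP-D3(BJ)/def2-SVP. The transition state has an S9-C7 bond order of 0.26 at the transition state, beside an S9-C3 bond order of 1.57 and a C7-C5 bond order of 1.43. Along the carbon chain come a C1-C6 bond order of 1.45, a C5-C1 bond order of 1.32 and a C6-C3 bond order of 1.36.

How much of its way has the breaking bond covered? S9-C7 has covered 76% of the way to its product bond order. And where on the path does the saddle point stand? The blind forecast that the transition state would be late holds: the saddle point is late. How many stages does the path have? The path runs in two stages through a single transition state, with no minimum between them.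

What happens at the two ends of the breaking bond? The sulfur end shows S9 with a charge of 0.17 e at the reactant end of the path and S9 with a charge of -0.07 e at the transition state. The carbon end shows C7 with a charge of -0.02 e at the reactant end of the path and C7 with a charge of 0.11 e at the transition state.

That leaves the question of cost, and for it the terms must be fixed. Energies are given in electronic energy at ωB97M-V/def2-TZVP//B3LYP-D3(BJ)/def2-SVP in the gas phase and a barrier is counted from the reactant at its lowest located minimum, unless something else is named. What separates the two ends of the step? The calculation arrives at a reaction energy of 19.5 kcal/mol at ωB97M-V/def2-TZVP//B3LYP-D3(BJ)/def2-SVP in the gas phase, in electronic energy, between the reactant and the product, each at its lowest located minimum.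

Before the height itself, a sceptic asks what the surrounding medium does to it. At B3LYP-D3(BJ)/def2-SVP, in electronic energy, the SMD (solvation model based on density) continuum model of acetonitrile in place of the gas phase moves the barrier, counted from the reactant at its lowest located minimum, by 0.6 kcal/mol: the two values count as about the same. For the second solvent, at B3LYP-D3(BJ)/def2-SVP, in electronic energy, the SMD (solvation model based on density) continuum model of toluene in place of the gas phase moves the barrier, counted from the reactant at its lowest located minimum, by 0.5 kcal/mol: the two values count as about the same.

And how high is the barrier across the methods? The barrier in electronic energy above the reactant at its lowest located minimum in the gas phase, always with the saddle point and the minima on both sides as optimised at B3LYP-D3(BJ)/def2-SVP, comes to 23.5 kcal/mol at B3LYP-D3(BJ)/def2-SVP, 22.0 kcal/mol at B3LYP/6-31G(d), 29.2 kcal/mol at M06-2X/6-311+G(d,p), 30.3 kcal/mol at M06-2X/def2-TZVP and 31.6 kcal/mol at ωB97M-V/def2-TZVP. The blind forecast of 28.0 kcal/mol for the barrier in electronic energy above the reactant at its lowest located minimum at ωB97M-V/def2-TZVP//B3LYP-D3(BJ)/def2-SVP in the gas phase was 3.6 kcal/mol too low.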